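`C[N:1]([CH2:7][CH:3]=[CH2:9])[C:5](c1cc(F)cc(F)c1)=[CH2:4]`

N1 carries a methyl group, and its two other bonds run to C7 and C5. C7 is the methylene end of an allyl group whose double bond joins C3 to C9. C5 bears a phenyl ring with two fluorine atoms and a double bond to the methylene carbon C4. The reaction as drawn is `C[N:1]([CH2:7][CH:3]=[CH2:9])[C:5](c1cc(F)cc(F)c1)=[CH2:4]>>C/[N:1]=[C:5](/c1cc(F)cc(F)c1)[CH2:4][CH2:9][CH:3]=[CH2:7]`. C4-C9 forms and N1-C7 breaks. C5-N1 rises to a double bond, C4-C5 drops to a single bond, C7-C3 rises to a double bond and C3-C9 drops to a single bond. The step drawn here, read from left to right, is a Claisen-type [3,3]-sigmatropic rearrangement of an allyl vinyl or allyl aryl ether, sulfide or amine.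

The forecaster reasoned that this pericyclic step would run in one stage through a single transition state. The forecaster argued that trading a carbon-nitrogen single bond for a carbon-carbon one and gaining a carbon-nitrogen double bond would give a strong driving force. It reasoned that this driving force would pull the transition state toward the reactant end and make it early. The forecaster expected N1-C7 to change before C4-C9. It thought that this weak and polarized bond would loosen as N1 gained double-bond character to C5. The forecaster judged that the nitrogen lone pair and the stable imine would keep the barrier below that of the all-carbon analogue. It thought that the aryl group at C5 would raise the barrier a little.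

Now the path itself. Here the level is B3LYP-D3(BJ)/def2-SVP in the gas phase, energies are told in electronic energy and a barrier is measured from the minimum at the reactant end of the path, save where something else is named. Charges are IAO charges and bond orders are Wiberg bond orders in the IAO basis. The bonds to watch are C4-C9 and N1-C7. At 4% of the stretch of the path in which the bonds change, the electronic energy at B3LYP-D3(BJ)/def2-SVP in the gas phase is 13.6 kcal/mol above the minimum at the reactant end of the path, with C4-C9 at 2.60 Å (bond order 0.07), N1-C7 at 1.51 Å (0.93).

Where does the transition state lie? The transition state comes at 50% of the stretch of the path in which the bonds change. The bonds to look at there are again C4-C9 and N1-C7. At 50% of the stretch of the path in which the bonds change, the electronic energy at B3LYP-D3(BJ)/def2-SVP in the gas phase is 32.2 kcal/mol above the minimum at the reactant end of the path, with C4-C9 at 2.12 Å (bond order 0.45), N1-C7 at 1.94 Å (0.50). At the transition state the reacting atoms form a ring of six atoms, in the chair shape. The calculation gives a 36.7 kcal/mol barrier at ωB97M-V/def2-TZVP//B3LYP-D3(BJ)/def2-SVP in the gas phase, in electronic energy, above the minimum at the reactant end of the path. The climb along this path itself comes out as a 32.2 kcal/mol barrier at B3LYP-D3(BJ)/def2-SVP in the gas phase, in electronic energy, above the minimum at the reactant end of the path. The blind forecast of 26.0 kcal/mol for the barrier in electronic energy above the minimum at the reactant end of the path at B3LYP-D3(BJ)/def2-SVP in the gas phase lies 6.2 kcal/mol under the calculated value.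

How far has each bond come at the transition state? At the transition state, N1-C7 and C4-C9 are about equally far along. C4-C9 reaches half of its change at 52% of the stretch of the path in which the bonds change, and N1-C7 reaches half of its change at 51% of that stretch. The blind forecast that N1-C7 would change before C4-C9 along the path stays open: the calculation does not settle it. As to the position of the transition state, the blind forecast that the transition state would be early does not hold: early or late is judged here by the bond orders: on average the two forming and breaking bonds have come 47% of their way at the transition state (early under 40%, late over 60%), which makes it central; the place on the way, in per cent of the stretch, is a second measure. The blind forecast that the path would run in one stage holds: the path runs in one stage.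

Then the bonds to look at are again C4-C9 and N1-C7. At 98% of the stretch of the path in which the bonds change, the electronic energy at B3LYP-D3(BJ)/def2-SVP in the gas phase is 7.6 kcal/mol above the minimum at the reactant end of the path, with C4-C9 at 1.61 Å (bond order 0.93), N1-C7 at 2.45 Å (0.06). At 98% of that stretch the path is not yet at its end: the energy there lies 14.3 kcal/mol above the minimum at the product end of the path. The step has a reaction energy of -6.7 kcal/mol at B3LYP-D3(BJ)/def2-SVP in the gas phase, in electronic energy, between the minima at the two ends of the path.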